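In `CO[C:4](=[CH2:6])[N-:9][N+:3]#[C:1]C[Si](C)(C)C>>CO[C:4]1=[N:9][N:3]=[C:1](C[Si](C)(C)C)[CH2:6]1` the one bond drawn as new is C1-C6, and no bond is drawn as broken. The bonds around it are redrawn: C4-C6 drops to a single bond, N9-C4 rises to a double bond, and C1-N3 goes from a triple to a double bond. Read along the chain of `[CH2:6]=[C:4]([N-:9][N+:3]#[C:1]C[Si](C)(C)C)OC`, C6 is the methylene terminus, then come C4 with its methoxy group, N9, N3 and, at the other end, C1. Formal charges sit on N9 (negative) and N3 (positive), and the product carries neither.

Two such reactants are set side by side here. The one just drawn has a (trimethylsilyl)methyl group on C1, and `[CH2:6]=[C:4]([N-:9][N+:3]#[C:1]c1cccc(OC)c1)OC` has a 3-methoxyphenyl group on that atom; the rest of the chain is the same in both. The varied group stands directly on an atom that gains a bond, at one end of C1-C6. What does a change at this position do to the barrier? What charge sits at each end of the new bond at the transition state? And where does each step end?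

Now the energies. Here the level is ωB97M-V/def2-TZVP//B3LYP-D3(BJ)/def2-SVP in the gas phase, energies are told in electronic energy and a barrier is measured from the reactant at its lowest located minimum, save where something else is named. For the barrier, the calculation finds that going from the 3-methoxyphenyl member to the (trimethylsilyl)methyl member raises the barrier in electronic energy above the reactant at its lowest located minimum at ωB97M-V/def2-TZVP//B3LYP-D3(BJ)/def2-SVP in the gas phase by 1.1 kcal/mol, from 12.1 kcal/mol to 13.2 kcal/mol.

Next come the two transition states, read through the atoms of the new bond. By bond order is meant the Wiberg bond order in the IAO basis, by charge the IAO charge, at B3LYP-D3(BJ)/def2-SVP. At C1, the atom that bears the varied group, the charge on C1 at the transition state of the (trimethylsilyl)methyl member, 0.08 e, is more positive than that at the transition state of the 3-methoxyphenyl member, 0.05 e. At C6, the methylene terminus, the charge on C6 at the transition state of the 3-methoxyphenyl member, -0.43 e, and that at the transition state of the (trimethylsilyl)methyl member, -0.44 e, are about the same. How far along the path do these structures stand? In the computed paths, the transition state is early in both members.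

The step ends in the closed ring, `COC1=NN=C(C[Si](C)(C)C)C1` for one member and `COC1=NN=C(c2cccc(OC)c2)C1` for the other. For these two, the computed result is that the reaction energy in electronic energy between the reactant and the product, each at its lowest located minimum at ωB97M-V/def2-TZVP//B3LYP-D3(BJ)/def2-SVP in the gas phase for the (trimethylsilyl)methyl member, -51.0 kcal/mol, is higher than that for the 3-methoxyphenyl member, -55.9 kcal/mol.

A second pair of barriers closes the comparison: the barrier in electronic energy above the reactant at its lowest located minimum at B3LYP-D3(BJ)/def2-SVP in the gas phase for the 3-methoxyphenyl member, 14.8 kcal/mol, is lower than that for the (trimethylsilyl)methyl member, 16.6 kcal/mol.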